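A forecaster working blind sees the two structures, the bonds that change, the level and the medium, and sees no number from the calculation. The step as drawn is `CC(C)(C)OC(=O)[CH:2]=[N+:7]=[N-:6].FC(F)C[C:4]#[CH:1]>>CC(C)(C)OC(=O)[C@H:2]1[N:7]=[N:6][C:4](CC(F)F)=[CH:1]1`. As drawn, from left to right, this step is a 1,3-dipolar cycloaddition of a diazo compound to an alkyne. Partner A is `CC(C)(C)OC(=O)[CH:2]=[N+:7]=[N-:6]`, which bears C2, N6 and N7, and partner B is `[CH:1]#[C:4]CC(F)F`, which bears C1 and C4. C2 bears the ester group and is bonded to N7, and N7 is bonded to the terminal nitrogen N6. C1 is the terminal carbon of the triple bond, and C4 carries the chain with the two fluorines. Two bonds form, C2-C1 and N6-C4, and they close a five-membered ring of C2, N7, N6, C4 and C1. C2-N7 drops to a single bond, and the triple bond C1-C4 becomes a double bond.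

The forecaster reasoned that the two fluorines would make the alkyne slightly electron poor and that this would help the nucleophilic C2 engage the terminal carbon C1. It expected that attack to be the leading interaction, with C2-C1 well advanced at the transition state. The forecaster expected N6-C4 to stay clearly longer, because the terminal nitrogen should be the weaker nucleophile and should be adding to the substituted carbon. For the barrier, the forecaster reasoned that an alkyne should be a poorer dipolarophile than an activated alkene and that the ester should stabilize the dipole. It also thought that counting free energy from the pre-reaction complex would add a cost for the lost freedom of the partners as they align. The forecaster judged that both forming bonds would still be long at the transition state and that the strongly exergonic ring closure would place that point early on the path.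

In the calculation, the path has a single stage. The optimised saddle point has a C2-C1 distance of 2.19 Å at the transition state. The forecast of 2.20 Å for C2-C1 came out 0.01 Å too long, which counts as a hit. The second new bond comes with an N6-C4 distance of 2.29 Å. The forecast of 2.60 Å for N6-C4 came out 0.31 Å too long. At the other end stand a C2-C1 distance of 1.49 Å at the product end of the path and an N6-C4 distance of 1.43 Å.

Now the bond orders. The bond orders are of Wiberg's kind, in the IAO basis and the charges are IAO charges, at B3LYP-D3(BJ)/def2-SVP. The saddle point carries a bond order of 0.33 for C2-C1 at the transition state and a bond order of 0.27 for N6-C4. Bonds already present in the partners stand at a bond order of 1.26 for C2-N7, a bond order of 2.52 for C1-C4 and a bond order of 2.29 for N7-N6. C2-C1 has made 32% of its change in bond order, and N6-C4 has made 25% of its change in bond order. On average the two forming bonds stand at 29% of their change in bond order, with a synchronicity of 0.88 at the transition state. The blind forecast that the transition state would be early holds: the transition state is early.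

Charge moves between the two molecules as well: partner A has given up 0.05 e of charge at the transition state, and partner B has taken up 0.05 e of charge at the transition state.

Energies come next. Unless the sentence names something else, read every energy as free energy (low modes after Grimme, 1 atm) at ωB97M-V/def2-TZVP on geometries from B3LYP-D3(BJ)/def2-SVP in the gas phase and every barrier as measured from the complex of the two partners. Of the two frontier pairings, the gap from the HOMO of partner A to the LUMO of partner B at B3LYP-D3(BJ)/def2-SVP, 7.4 eV, is larger than the gap from the HOMO of partner B to the LUMO of partner A at B3LYP-D3(BJ)/def2-SVP, 5.8 eV. The cost of reshaping the molecules is also available: the electronic distortion energy of partner A at B3LYP-D3(BJ)/def2-SVP in the gas phase, 21.4 kcal/mol, is larger than that of partner B, 10.3 kcal/mol. Set against that cost is an electronic interaction energy of -19.9 kcal/mol between the two distorted partners at the transition state at B3LYP-D3(BJ)/def2-SVP in the gas phase. The saddle point itself lies at an 11.7 kcal/mol barrier above the separated molecules, in electronic energy at B3LYP-D3(BJ)/def2-SVP in the gas phase. The whole step has a reaction energy that comes to -38.8 kcal/mol between the minima at the two ends of the path, in free energy (low modes after Grimme, 1 atm) at ωB97M-V/def2-TZVP//B3LYP-D3(BJ)/def2-SVP in the gas phase. The climb to the saddle point comes out as a 24.8 kcal/mol barrier above the complex of the two partners, in free energy (low modes after Grimme, 1 atm) at ωB97M-V/def2-TZVP//B3LYP-D3(BJ)/def2-SVP in the gas phase. The blind forecast of 24.0 kcal/mol for the barrier in free energy (low modes after Grimme, 1 atm) above the complex of the two partners at ωB97M-V/def2-TZVP//B3LYP-D3(BJ)/def2-SVP in the gas phase came out 0.8 kcal/mol too low, which counts as a hit.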